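You asked what moves in this molecule, and the answer begins with the groups on its ring: `CN[C:5](=S)[C@@:6]1([c:4]2cccnc2)[CH2:7][CH2:1][CH2:3][CH2:2][C@@H:9]1[CH2:8]CNS(=O)(=O)c1ccc(OC)cc1`. C6 holds C5, a thioamide carbon bearing sulfur and a methylamino group, and also C4, a carbon of a pyridine ring. Its neighbour C9 holds C8, which opens a chain running through a further carbon to a sulfonamide nitrogen, and the sulfonyl group on that nitrogen carries a para-methoxyphenyl ring. The ring itself, C6-C7-C1-C3-C2-C9, is all carbon, and C7, C1, C3 and C2 bear only hydrogens. The step is a cyclohexane ring leaving its chair. Which way do C5, C4 and C8 point at the start, what form does the ring reach, and what does the trip cost? Both geometries and energies come from a neural network potential named OrbMol v2. The chair is the one in which C5 on C6 is axial, C4 on C6 is equatorial and C8 on C9 is axial. The ring sets out as a chair and ends as a boat-like form. At the transition state the ring's puckering amplitude comes to 0.59 Å; it is 0.58 Å in the chair and 0.76 Å in the boat-like form. The zero is the starting form, with gas-phase electronic energy. The path begins with a climb of 9.5 kcal/mol to the saddle point. One starting conformer underlies the barrier. The second minimum sits 6.2 kcal/mol above the first, and the boat-like form then faces a barrier of 3.3 kcal/mol for the way back. The potential approximates ωB97M-V/def2-TZVPD. Keep one caution about the starting form in mind: a chair with an axial group need not be the lower of the ring's two chairs. The step ends before the inverted chair, which was not calculated.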